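The forecaster could see the structures, the bonds that change, the level and the medium, and it could see no number of the calculation. The reaction as drawn is `COC(OC)[CH2:8][CH2:1][Se@:5](C)=[O:7]>>COC(OC)[CH:8]=[CH2:1].C[Se:5][OH:7]`. The step drawn here, read from left to right, is a selenoxide syn elimination.

On the left, Se5 carries a methyl group, the oxygen O7 and the carbon C1. C1 is joined to C8, and C8 bears H8 and the acetal carbon with its two methoxy groups. A chain of two carbons thus links the acetal carbon to selenium. On the right, C8 and C1 are joined by a double bond, and the acetal carbon stays on C8. The second product has the former H8 on O7, with O7 and the methyl group both bonded to selenium. Two bonds break, H8-C8 and C1-Se5, and one forms, H8-O7, while C8-C1 gains double-bond character and Se5-O7 drops from a double to a single bond.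

The forecaster reasoned that the selenoxide oxygen would act as an internal base. It thought that a polarized selenium-oxygen bond with a basic oxygen would make the hydrogen transfer cheap. It judged that the two acetal oxygens would stand too far from C8 to help or hinder the developing double bond. The methyl group on selenium was thought to be innocent. The forecaster assumed a nearly linear arrangement of C8, H8 and O7 in the transition state. The forecaster inferred a barrier from these points alone. For the geometry, the forecaster pictured H8 near the middle of its journey. It expected H8-C8 to be stretched and H8-O7 to be already short. The forecaster expected the transition state to be central, neither early nor late.

The calculation takes up these questions in turn, and energy comes first. What follows is electronic energy at ωB97M-V/def2-TZVP on geometries from B3LYP-D3(BJ)/def2-SVP in the gas phase wherever nothing else is named, with each barrier counted from the reactant at its lowest located minimum. The balance of the drawn step is a 3.9 kcal/mol reaction energy in electronic energy between the separate, relaxed molecules of the two sides at ωB97M-V/def2-TZVP//B3LYP-D3(BJ)/def2-SVP in the gas phase. For the step itself the calculation yields a barrier in electronic energy above the reactant at its lowest located minimum at ωB97M-V/def2-TZVP//B3LYP-D3(BJ)/def2-SVP in the gas phase that comes to 25.4 kcal/mol. The blind forecast of 18.5 kcal/mol for the barrier in electronic energy above the reactant at its lowest located minimum at ωB97M-V/def2-TZVP//B3LYP-D3(BJ)/def2-SVP in the gas phase lies 6.9 kcal/mol under the calculated value.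

The geometry now comes into view, with H8 as the atom to watch. The hydrogen starts with H8-C8 at 1.10 Å at the reactant end of the path, and the saddle point has H8-C8 at 1.34 Å at the transition state. The forecast of 1.38 Å for H8-C8 is 0.04 Å longer than the calculated value and counts as a hit. On the receiving side the path ends with H8-O7 at 0.98 Å at the product end of the path, and the saddle point holds H8-O7 at 1.27 Å at the transition state. The forecast of 1.30 Å for H8-O7 is 0.03 Å longer than the calculated value and counts as a hit. For the selenium-carbon bond the computed structures give C1-Se5 at 2.02 Å at the reactant end of the path and C1-Se5 at 2.46 Å at the transition state. The optimised saddle point also shows an angle H8-C8-C1-Se5 of -5° at the transition state.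

Charges offer a second view of the same atoms, and bond orders a third. By bond order is meant the Wiberg bond order in the IAO basis, by charge the IAO charge, at B3LYP-D3(BJ)/def2-SVP. Selenium and its oxygen begin with 1.10 e on Se5 at the reactant end of the path and -0.88 e on O7. The saddle point carries 0.73 e on Se5 at the transition state and -0.71 e on O7. The migrating hydrogen in turn has 0.15 e on H8 at the reactant end of the path and 0.23 e on H8 at the transition state.

Among the bond orders at the saddle point one meets H8-O7 with a bond order of 0.42. The bond order of H8-C8 at the transition state, 0.47, and that of C1-Se5, 0.48, are about the same. The carbon framework contributes C8-C1 with a bond order of 1.34 at the transition state. The path runs in one stage, with a synchronicity of 0.95 at the transition state. The remaining question is how far each bond has travelled. H8-O7 has covered 52% of the way to its product bond order at the transition state, and H8-C8 has covered 49% of the way to its product bond order. Put in terms of position, at the transition state, H8-O7 and H8-C8 are about equally far along. C1-Se5 has covered 43% of the way to its product bond order at the transition state, and the three forming and breaking bonds have made 48% of their change in bond order on average. The blind forecast that the transition state would be central holds: the transition state is central.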